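The alkene `C[C:6](C)=[CH:1]C(=O)C(F)(F)F` carries two methyl groups on C6 and a trifluoroacetyl group on C1, while the sulfine `[CH2:5]=[S+:3][O-:4]` has a methylene end, C5, and an oxygen end, O4, on either side of S3. The change as drawn is `[CH2:5]=[S+:3][O-:4].C[C:6](C)=[CH:1]C(=O)C(F)(F)F>>C[C:6]1(C)[CH2:5][S:3][O:4][C@H:1]1C(=O)C(F)(F)F`. As drawn, from left to right, this step is a 1,3-dipolar cycloaddition of a sulfine (a thiocarbonyl oxide) to an alkene. Two bonds form, C5-C6 and O4-C1. The product `C[C:6]1(C)[CH2:5][S:3][O:4][C@H:1]1C(=O)C(F)(F)F` is a five-membered ring of C6, C5, S3, O4 and C1, with sulfur and oxygen as neighbours. The transition state treated here is the exo one, with the trifluoroacetyl carbonyl group s-cis to the C1-C6 double bond and with the reacting atoms in a ring of five atoms.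

The forecaster reasoned that the trifluoromethyl ketone should lower the empty orbital of the alkene and with it the barrier. The forecaster expected the new quaternary centre at C6 to add some cost at the transition state. The forecaster argued that conjugation in the enone should stabilize the reactant slightly and so raise the barrier slightly. The forecaster reasoned that trading two pi bonds for two single bonds should be strongly exothermic. The weak sulfur-oxygen single bond and the lost enone conjugation were expected to temper that gain.

Energies are given in electronic energy at ωB97M-V/def2-TZVP//B3LYP-D3(BJ)/def2-SVP in the gas phase, unless something else is named, and a barrier is counted from the separated molecules. The calculation finds a barrier in electronic energy above the separated molecules at ωB97M-V/def2-TZVP//B3LYP-D3(BJ)/def2-SVP in the gas phase that comes to 21.8 kcal/mol. The blind forecast of 14.0 kcal/mol for the barrier in electronic energy above the separated molecules at ωB97M-V/def2-TZVP//B3LYP-D3(BJ)/def2-SVP in the gas phase lies 7.8 kcal/mol under the calculated value. Next in line stands a barrier in electronic energy with zero-point energy above the separated molecules at ωB97M-V/def2-TZVP//B3LYP-D3(BJ)/def2-SVP in the gas phase that comes to 23.7 kcal/mol. Thermal corrections bring a barrier in enthalpy above the separated molecules at ωB97M-V/def2-TZVP//B3LYP-D3(BJ)/def2-SVP in the gas phase that comes to 22.9 kcal/mol. The free energy of activation is the free-energy difference between the saddle point and the starting state, the quantity that enters the rate constant. The harmonic treatment yields a barrier in free energy (harmonic, 1 atm) above the separated molecules at ωB97M-V/def2-TZVP//B3LYP-D3(BJ)/def2-SVP in the gas phase that comes to 36.5 kcal/mol. A different handling of the low modes yields a barrier in free energy (low modes after Grimme, 1 atm) above the separated molecules at ωB97M-V/def2-TZVP//B3LYP-D3(BJ)/def2-SVP in the gas phase that comes to 36.9 kcal/mol. A change of standard state brings a barrier in free energy (harmonic, 1 M) above the separated molecules at ωB97M-V/def2-TZVP//B3LYP-D3(BJ)/def2-SVP in the gas phase that comes to 34.6 kcal/mol. The low-mode counterpart is a barrier in free energy (low modes after Grimme, 1 M) above the separated molecules at ωB97M-V/def2-TZVP//B3LYP-D3(BJ)/def2-SVP in the gas phase that comes to 35.0 kcal/mol.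

All of these count from the separated molecules. The minimum at the reactant end of the path is a starting point of its own. This second zero comes with a barrier in electronic energy above the complex of the two partners at ωB97M-V/def2-TZVP//B3LYP-D3(BJ)/def2-SVP in the gas phase that comes to 27.1 kcal/mol. Its free-energy counterpart is a barrier in free energy (low modes after Grimme, 1 atm) above the complex of the two partners at ωB97M-V/def2-TZVP//B3LYP-D3(BJ)/def2-SVP in the gas phase that comes to 29.1 kcal/mol. The two zeros can be compared at the method used for the geometries as well. Counted from the complex of the two partners the barrier in electronic energy at B3LYP-D3(BJ)/def2-SVP in the gas phase is 9.2 kcal/mol higher than counted from the separated molecules. Keep basis-set superposition in mind: with a double-zeta basis, partners that sit close use each other's basis functions, so the complex and the saddle point both come out a few kcal/mol too low relative to the separated molecules.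

The step has a reaction energy of -28.4 kcal/mol in electronic energy between the separate, relaxed molecules of the two sides at ωB97M-V/def2-TZVP//B3LYP-D3(BJ)/def2-SVP in the gas phase. The blind forecast of -33.0 kcal/mol for the reaction energy in electronic energy between the separate, relaxed molecules of the two sides at ωB97M-V/def2-TZVP//B3LYP-D3(BJ)/def2-SVP in the gas phase lies 4.6 kcal/mol under the calculated value. The path has a reaction energy of -22.5 kcal/mol in electronic energy between the minima at the two ends of the path at ωB97M-V/def2-TZVP//B3LYP-D3(BJ)/def2-SVP in the gas phase. The same minima have a reaction energy of -27.2 kcal/mol in electronic energy between the minima at the two ends of the path at B3LYP-D3(BJ)/def2-SVP in the gas phase.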